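Problem: the reaction is `C[C:4]1([N:6]=[C:8]=N)[O:7][CH2:3]1>>[H]/N=[c:8]1/[n:6][c:4]1C.[O:7]=[CH2:3]`. How high is the barrier above the reactant, and where between the two sides does the transition state lie? Give the answer in the following convention. The RGD1 data set reports no path followed from this saddle point at a DFT level; it assigned the saddle point to this reaction with a trained classifier. The saddle point and the energies are the set's: electronic energies at B3LYP-D3/TZVP in the gas phase, each side as the set optimised it, each molecule on its own. Ours, at B3LYP-D3(BJ)/def2-SVP on the set's geometries, are the bond orders (Wiberg, IAO basis) and the IAO charges.

Solution. Read the drawn structures to begin with. The reactant `C[C:4]1([N:6]=[C:8]=N)[CH2:3][O:7]1` holds a three-membered ring made of C4, O7 and C3. C4 also bears a methyl group and N6, and N6 is bonded to C8, which is bonded to a further nitrogen. On the product side there are two molecules. One is `[CH2:3]=[O:7]`, built from C3 and O7. The other is `[H]/N=[c:8]1/[n:6][c:4]1C`, with a new three-membered ring made of C4, N6 and C8.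

So three bonds must be dealt with. C3-C4 breaks, C4-O7 breaks, and C8-C4 forms.

How far has each of the three bonds changed at the saddle point? On the new ring bond, C8-C4 has made 77% of its change in bond order at the transition state. For the two bonds of the old ring, C4-O7 has made 78% of its change in bond order, and C3-C4 has made 45% of its change in bond order.

What do the distances look like there? The optimised structure has C8-C4 at 1.50 Å and C3-C4 at 1.81 Å and C4-O7 at 2.03 Å.

What kind of transition state is this, then? Across the set, the three forming and breaking bonds have made 67% of their change in bond order on average, and the saddle point is late.

How high is the climb? The calculation finds a barrier above the reactant that comes to 80.9 kcal/mol.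

What does the step cost or return overall? The two sides differ by a reaction energy of 34.0 kcal/mol.

And the way back? For the reverse reaction there is a reverse barrier above the separate products that comes to 46.9 kcal/mol.

In short: a barrier of 80.9 kcal/mol above the reactant at B3LYP-D3/TZVP; a late transition state.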